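Start with the bonds in `C[N+:1](=[CH2:2])[N-:5]C(=O)C(F)(F)F.Fc1c(F)c(F)c([C:3]#[CH:6])c(F)c1F>>C[N:1]1[CH2:2][C:3](c2c(F)c(F)c(F)c(F)c2F)=[CH:6][N:5]1C(=O)C(F)(F)F`: C2-C3 forms and N5-C6 forms, and the drawing shows no bond breaking outright. C2-N1 drops to a single bond, and C3-C6 drops to a double bond. Check the atoms before trusting any of that. N1 carries the methyl group and a formal positive charge, N5 carries the trifluoroacetyl group and a formal negative charge, C3 carries the pentafluorophenyl ring, and C6 bears the hydrogen. N1 and N5 are already joined, so the two new bonds close a ring of five atoms: N1, C2, C3, C6 and N5.

As drawn, from left to right, this step is a 1,3-dipolar cycloaddition of an azomethine imine to an alkyne.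

Three things have to be known before anything is claimed about this step. How high is the saddle point? How much energy lies between the two sides? And how far do those numbers differ from one level of theory to another? A sceptic also asks where the structures came from. The saddle point and the minima on both sides were optimised at B3LYP-D3(BJ)/def2-SVP, and each other level named below is a single point on those geometries.

Here the level is B3LYP-D3(BJ)/def2-SVP in the gas phase, energies are told in electronic energy and a barrier is measured from the separated molecules, save where something else is named. The saddle point carries a barrier of 5.5 kcal/mol above the separated molecules, in electronic energy at B3LYP-D3(BJ)/def2-SVP in the gas phase. For the whole step, the calculation finds a reaction energy of -63.6 kcal/mol between the separate, relaxed molecules of the two sides, in electronic energy at B3LYP-D3(BJ)/def2-SVP in the gas phase.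

What does a second functional give, with the basis set kept? The saddle point now carries a barrier of 4.5 kcal/mol above the separated molecules, in electronic energy at PBE0-D3(BJ)/def2-SVP//B3LYP-D3(BJ)/def2-SVP in the gas phase. The whole step comes to a reaction energy of -72.2 kcal/mol between the separate, relaxed molecules of the two sides, in electronic energy at PBE0-D3(BJ)/def2-SVP//B3LYP-D3(BJ)/def2-SVP in the gas phase. How large is the shift in the barrier? From B3LYP-D3(BJ)/def2-SVP to PBE0-D3(BJ)/def2-SVP//B3LYP-D3(BJ)/def2-SVP the barrier, counted from the separated molecules, moves by 1.0 kcal/mol: the two values count as about the same; both barriers are in electronic energy in the gas phase.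

One more test remains, with functional and basis set both changed. There the saddle point carries a barrier of 10.2 kcal/mol above the separated molecules, in electronic energy at ωB97M-V/def2-TZVP//B3LYP-D3(BJ)/def2-SVP in the gas phase. The whole step comes to a reaction energy of -59.8 kcal/mol between the separate, relaxed molecules of the two sides, in electronic energy at ωB97M-V/def2-TZVP//B3LYP-D3(BJ)/def2-SVP in the gas phase. What is the shift this time? From B3LYP-D3(BJ)/def2-SVP to ωB97M-V/def2-TZVP//B3LYP-D3(BJ)/def2-SVP the barrier, counted from the separated molecules, rises by 4.7 kcal/mol; both barriers are in electronic energy in the gas phase.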